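How high is the barrier of the step `C[C:2]([CH3:6])=[C:5](C)[N-:7][N+:1]#[C:8]c1ccc(Cl)cc1>>C[C:2](=[CH2:6])/[C:5](C)=[N:7]\[N:1]=[CH:8]\c1ccc(Cl)cc1`, and how far does the number differ from one level of theory to another on the same structures?

H6-C8 forms and H6-C6 breaks: H6 leaves the methyl carbon C6 and ends on C8, the carbon at the far end of the dipole. Around these two bonds the skeleton is redrawn. C6-C2 rises to a double bond, C2-C5 drops to a single bond, and C5-N7 rises to a double bond. N1-C8, drawn triple in the reactant, is drawn double in the product. The reactant carries a negative formal charge on N7 and a positive one on N1, and the product carries no formal charge. C2 bears C6 and a second methyl group, C5 bears a third methyl group, and C8 bears the chlorophenyl ring on both sides of the arrow.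

The step drawn here, read from left to right, is a [1,6] shift of hydrogen from a methyl group, cis to the dipole on the far carbon of the vinyl group, to the nitrile carbon of an N-vinyl nitrile imine, giving an azine.

This shift is one of two rival steps of this nitrile imine, and this calculation does not show it to beat the other, ring closure to a 4H-pyrazole.

The saddle point and the minima on both sides were optimised at B3LYP-D3(BJ)/def2-SVP; every other level here is a single point on those structures. These questions are open. How high is the barrier at the level of the geometry? What do the single points give for the same saddle point? What reaction energy belongs to each level? And what separates each barrier from the one at the geometry's own level?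

Here the level is B3LYP-D3(BJ)/def2-SVP in the gas phase, energies are told in electronic energy and a barrier is measured from the reactant at its lowest located minimum, save where something else is named. For the passage of H6 from C6 to C8, the calculation finds a 22.6 kcal/mol barrier in electronic energy above the reactant at its lowest located minimum at B3LYP-D3(BJ)/def2-SVP in the gas phase. Of the single points, the one first in line yields a 26.3 kcal/mol barrier in electronic energy above the reactant at its lowest located minimum at M06-2X/def2-TZVP//B3LYP-D3(BJ)/def2-SVP in the gas phase. The next gives a 22.6 kcal/mol barrier in electronic energy above the reactant at its lowest located minimum at ωB97M-V/def2-TZVP//B3LYP-D3(BJ)/def2-SVP in the gas phase. The remaining one comes to a 23.0 kcal/mol barrier in electronic energy above the reactant at its lowest located minimum at ωB97X-D/def2-TZVP//B3LYP-D3(BJ)/def2-SVP in the gas phase.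

Now the other end of the path. The azine and its parent nitrile imine are separated by a reaction energy of -21.7 kcal/mol in electronic energy between the reactant and the product, each at its lowest located minimum at B3LYP-D3(BJ)/def2-SVP in the gas phase. Turning to the single points, the first in line has a reaction energy of -25.0 kcal/mol in electronic energy between the reactant and the product, each at its lowest located minimum at M06-2X/def2-TZVP//B3LYP-D3(BJ)/def2-SVP in the gas phase. Next stands a reaction energy of -30.1 kcal/mol in electronic energy between the reactant and the product, each at its lowest located minimum at ωB97M-V/def2-TZVP//B3LYP-D3(BJ)/def2-SVP in the gas phase. The remaining one has a reaction energy of -26.8 kcal/mol in electronic energy between the reactant and the product, each at its lowest located minimum at ωB97X-D/def2-TZVP//B3LYP-D3(BJ)/def2-SVP in the gas phase.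

What separates each single point from the geometry's own level for the barrier? Set against B3LYP-D3(BJ)/def2-SVP, M06-2X/def2-TZVP//B3LYP-D3(BJ)/def2-SVP raises the barrier, counted from the reactant at its lowest located minimum, by 3.7 kcal/mol; both barriers are in electronic energy in the gas phase. Next in the same order, set against B3LYP-D3(BJ)/def2-SVP, ωB97M-V/def2-TZVP//B3LYP-D3(BJ)/def2-SVP moves the barrier, counted from the reactant at its lowest located minimum, by 0.0 kcal/mol: the two values count as about the same; both barriers are in electronic energy in the gas phase. Finally, set against B3LYP-D3(BJ)/def2-SVP, ωB97X-D/def2-TZVP//B3LYP-D3(BJ)/def2-SVP moves the barrier, counted from the reactant at its lowest located minimum, by 0.4 kcal/mol: the two values count as about the same; both barriers are in electronic energy in the gas phase.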